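`Fc1ccc([C:1]#[N+:2][O-:3])cc1.C/[CH:9]=[CH:4]/C(F)(F)F`

Which bonds between C1, O3, C4 and C9 have to be made, and which have to be broken, in `Fc1ccc([C:1]#[N+:2][O-:3])cc1.C/[CH:9]=[CH:4]/C(F)(F)F>>C[C@H:9]1[O:3][N:2]=[C:1](c2ccc(F)cc2)[C@@H:4]1C(F)(F)F`?

The step drawn here, read from left to right, is a 1,3-dipolar cycloaddition of a nitrile oxide to an alkene.

What are the two molecules? The first is a nitrile oxide: C1 carries a para-fluorophenyl ring and a triple bond to N2, and N2, formally positive, carries O3, formally negative. The second is an alkene with the double bond C4-C9. C4 carries a trifluoromethyl group and one hydrogen, C9 carries a methyl group and one hydrogen, and the two groups stand trans across the double bond.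

Which atoms pair up? Two bonds form, C1-C4 and O3-C9: the nitrile oxide carbon joins the alkene carbon with the trifluoromethyl group, and the nitrile oxide oxygen joins the alkene carbon with the methyl group.

What happens to the bonds already there? No bond is drawn as breaking. C4-C9 drops to a single bond. C1-N2, triple in the nitrile oxide, stands double in the product, and the formal charges on N2 and O3 are gone.

What does the product look like? Read in order, O3, N2, C1, C4 and C9 make a ring of five atoms, and C4 and C9 are its two stereocentres, each drawn with a defined configuration.

Barriers are heights above the separated molecules; all barriers rest on electronic energies from B3LYP-D3(BJ)/def2-SVP; nothing was optimised in a solvent model: the gas-phase geometries are kept, and the energy in such a model is computed on them as they are.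

This step's barrier stands at 8.3 kcal/mol in the gas phase and at 9.2 kcal/mol in a conductor-like polarizable continuum model of toluene: the change of medium shifts the barrier by +0.9 kcal/mol.

In the class as counted, 1,540 steps, the shifts centre on a median of +0.9 kcal/mol, with eight of ten inside +0.5 kcal/mol to +1.5 kcal/mol; this step, itself counted, lies within that span.

Where a further step of this class comes in, the barrier in the conductor-like model of toluene is estimated as the one in the gas phase plus 0.9 kcal/mol; the margin that goes with the estimate is 0.6 kcal/mol (so far does the span reach from its median); the margin speaks of the shift alone and leaves open whether the continuum model is right; the margin of this class is larger than half of its median shift (0.6 kcal/mol against 0.9 kcal/mol): in eight of ten counted steps the barrier shifts the same way, by +0.5 kcal/mol at one end and +1.5 kcal/mol at the other.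

For the step at hand, 8.3 kcal/mol plus 0.9 kcal/mol gives 9.2 kcal/mol, the very value computed in the conductor-like model of toluene, to the tenth; without the 0.9 kcal/mol of the rule the gap is 0.9 kcal/mol.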